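Student: What happens to the atoms in this step, `[CH3:9][OH:5].c1ccc([C:3](C2CC2)=[O:8])cc1>>[CH2:9]=[O:5].c1ccc([C@H:3](C2CC2)[OH:8])cc1`, and how does the path run from left to right?

Tutor: You asked about the atoms, so let us begin with what the drawing itself tells us. In `[CH3:9][OH:5]`, C9 carries O5, and O5 carries H5; H9 is one of the hydrogens on C9. In `[O:8]=[C:3](c1ccccc1)C1CC1`, C3 carries a phenyl ring and a cyclopropyl ring, and it is double-bonded to O8. The step drawn here, read from left to right, is an uncatalysed transfer of two hydrogens from an alcohol to a carbonyl group.

Now compare the two sides of the arrow. H9 is bonded to C9 on the left and to C3 on the right, and H5 is bonded to O5 on the left and to O8 on the right. So H9-C9 and O5-H5 break, while H9-C3 and H5-O8 form. C9-O5 rises to a double bond, and C3-O8 drops to a single bond. The phenyl and cyclopropyl groups stay as drawn on both sides. The products are `C=O` and `O[C@H](c1ccccc1)C1CC1`. The drawing names the bonds, and it leaves open how the path runs through them; the calculation takes that up.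

Two conventions come in here. Throughout, the level is B3LYP-D3(BJ)/def2-SVP in the gas phase and the energies are given in electronic energy, unless something else is named; a barrier is counted from the complex of the two partners. The charges are IAO charges and the bond orders are of Wiberg's kind, in the IAO basis.

Keep your eye on H9 and H5, and on the four bonds that they belong to. 26% into the stretch of the path in which the bonds change, the electronic energy at B3LYP-D3(BJ)/def2-SVP in the gas phase stands at 22.2 kcal/mol above the complex of the two partners; H9-C3 is 1.67 Å long (bond order 0.12), H5-O8 is 1.43 Å long (0.19), H9-C9 is 1.12 Å long (0.82), O5-H5 is 1.00 Å long (0.68).

Where does the transition state lie? The transition state lies at 44% of the stretch of the path in which the bonds change. At that saddle point the calculation finds a barrier of 37.2 kcal/mol in electronic energy above the complex of the two partners at B3LYP-D3(BJ)/def2-SVP in the gas phase. Next to it stands a barrier of 41.2 kcal/mol in electronic energy above the complex of the two partners at ωB97M-V/def2-TZVP//B3LYP-D3(BJ)/def2-SVP in the gas phase.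

How far have the bond changes come there? Judged by how far the bond changes have come at the transition state, 56% on average (under 40% early, over 60% late), the transition state is central; the per cent of the stretch says where it lies on the way, which is another measure.

Do the bonds change together, or one after the other? Along the path H5-O8 and H9-C3 change together. For the whole step, along the path the bonds change in one stage.

And how do the two bonds at H5 stand against each other at the transition state? At the transition state, H5-O8 and O5-H5 are about equally far along. What of the two bonds at H9? H9-C9 and H9-C3 are about equally far along at the transition state.

Now turn to H9-C9 and O5-H5 once more, the two bonds that break. 95% into the stretch of the path in which the bonds change, the electronic energy at B3LYP-D3(BJ)/def2-SVP in the gas phase stands at 26.2 kcal/mol above the complex of the two partners; H9-C3 is 1.12 Å long (bond order 0.84), H5-O8 is 0.98 Å long (0.78), H9-C9 is 1.82 Å long (0.08), O5-H5 is 1.73 Å long (0.09).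

At 95% of that stretch the path is not yet at its end: the energy there lies 9.2 kcal/mol above the minimum at the product end of the path. The step carries a reaction energy of 17.0 kcal/mol in electronic energy between the minima at the two ends of the path at B3LYP-D3(BJ)/def2-SVP in the gas phase.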